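I start with the two molecules as drawn. The diene is `[CH2:3]=[CH:5][C:4](=[CH2:1])C#N`. Its cyano group sits on C4, an inner carbon, and the two ends C1 and C3 are plain methylene groups. The partner is `C=C[CH:9]=[O:2]`. Here the aldehyde carbon C9 carries a vinyl group, and O2 is the carbonyl oxygen.

Which bonds must change? C3-C9 forms and C1-O2 forms. C5-C4 rises to a double bond. C3-C5 drops to a single bond, C4-C1 drops to a single bond, and C9-O2 drops to a single bond. The product `C=C[C@@H:9]1[CH2:3][CH:5]=[C:4](C#N)[CH2:1][O:2]1` is a ring of six atoms with one oxygen in it, and the vinyl group stays on C9 as a bystander. The saddle point I am looking at is the exo one, with the reacting atoms in a ring of six.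

How high is the climb? The forecaster reasoned that the pairing is mismatched, since a carbonyl would want a diene with electrons to give. It reasoned that the cyano group pulls density out of the diene. With no acid at hand the barrier should stand above that of an ordinary all-carbon case. For the reaction energy the forecaster argued that two pi bonds are traded for two sigma bonds, which should pay. It thought that the strong carbonyl double bond would give back less than a carbon-carbon pi bond. It also expected lost conjugation on both partners to take something away.

Now I commit to a convention: what follows is electronic energy at ωB97M-V/def2-TZVP on geometries from B3LYP-D3(BJ)/def2-SVP in the gas phase wherever nothing else is named, with each barrier counted from the separated molecules. For this saddle point I get a 27.3 kcal/mol barrier in electronic energy above the separated molecules at ωB97M-V/def2-TZVP//B3LYP-D3(BJ)/def2-SVP in the gas phase. On the height: the blind forecast of 26.0 kcal/mol for the barrier in electronic energy above the separated molecules at ωB97M-V/def2-TZVP//B3LYP-D3(BJ)/def2-SVP in the gas phase came out 1.3 kcal/mol too low, which counts as a hit. The product side comes with a reaction energy of -25.6 kcal/mol in electronic energy between the separate, relaxed molecules of the two sides at ωB97M-V/def2-TZVP//B3LYP-D3(BJ)/def2-SVP in the gas phase. The blind forecast of -17.0 kcal/mol for the reaction energy in electronic energy between the separate, relaxed molecules of the two sides at ωB97M-V/def2-TZVP//B3LYP-D3(BJ)/def2-SVP in the gas phase came out 8.6 kcal/mol too high.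

From where else can I count? With the other starting point, the same saddle point means a 28.5 kcal/mol barrier in electronic energy above the complex of the two partners at ωB97M-V/def2-TZVP//B3LYP-D3(BJ)/def2-SVP in the gas phase.

Next I keep the geometries and change the level. Side by side, on the geometries optimised at B3LYP-D3(BJ)/def2-SVP, the saddle point's and those of the minima on both sides, the barrier in electronic energy above the separated molecules in the gas phase comes to 21.3 kcal/mol at B3LYP-D3(BJ)/def2-SVP, 24.6 kcal/mol at B3LYP-D3(BJ)/def2-TZVP, 23.0 kcal/mol at M06-2X/6-31G(d), 26.0 kcal/mol at M06-2X/def2-TZVP and 27.3 kcal/mol at ωB97M-V/def2-TZVP. Against the geometry's own level, going from B3LYP-D3(BJ)/def2-SVP to B3LYP-D3(BJ)/def2-TZVP//B3LYP-D3(BJ)/def2-SVP, in electronic energy in the gas phase, raises the barrier, counted from the separated molecules, by 3.3 kcal/mol. With the other functional in its own triple-zeta basis, going from B3LYP-D3(BJ)/def2-SVP to M06-2X/def2-TZVP//B3LYP-D3(BJ)/def2-SVP, in electronic energy in the gas phase, raises the barrier, counted from the separated molecules, by 4.7 kcal/mol.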